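Which groups sit on or next to the reacting atoms? The reaction as drawn is `C[Si](C)(C)[CH:2]=[N+:6]=[N-:4].COC[CH:8]=[CH2:7]>>COC[C@@H:8]1[C@H:2]([Si](C)(C)C)[N:6]=[N:4][CH2:7]1`. C2 of the diazo compound bears a trimethylsilyl group and one hydrogen. C8 of the alkene bears one hydrogen and a methoxymethyl group, whose methylene carbon stands between C8 and the ether oxygen. C7, the other alkene carbon, is a methylene end with no substituent.

As drawn, from left to right, this step is a 1,3-dipolar cycloaddition of a diazo compound to an alkene.

Which atoms of the diazo compound take part? Three atoms in a row: C2, N6 and N4. As drawn, C2 is double-bonded to N6 and N6 is double-bonded to N4. N6 carries a formal positive charge and N4 a formal negative charge.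

Which atoms of the alkene take part? Two: C8 and C7, joined by a double bond. No bond to the ether oxygen changes, and the silicon stays on C2.

Which new bonds appear? Two bonds form. C2-C8 forms between the carbon that bears silicon and the substituted alkene carbon. N4-C7 forms between the terminal nitrogen and the methylene end.

What becomes of the double bonds? C2-N6 drops to a single bond, and C8-C7 drops to a single bond. N6-N4 is drawn as a double bond on both sides of the arrow.

What do the reacting atoms make up at the saddle point? In the calculation, C2, N6, N4, C7 and C8 form a ring of five atoms there.

What is new in the product? It is a ring of three carbons and two nitrogens with no formal charges. C2 and C8 are now stereocentres, one bearing the trimethylsilyl group and the other the methoxymethyl group.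

In this class two molecules meet at the saddle point; level, geometries and harmonic frequencies: B3LYP-D3(BJ)/def2-SVP; ideal gases, 298.15 K, 1 atm each; barriers count from the separated molecules. A Gibbs free energy of activation adds to the electronic barrier the changes in zero-point energy, thermal enthalpy and, times minus the temperature, entropy. 13.2 kcal/mol in electronic energy, 28.8 kcal/mol in free energy: a correction of +15.6 kcal/mol. By itself the entropy term is +14.8 kcal/mol: two molecules that moved freely are one unit at the saddle point, and that motion is now vibration. Four in five of 641 counted reactions of the class show a correction from +13.4 kcal/mol to +15.5 kcal/mol, median +14.4 kcal/mol; here it lies over that range. For a further reaction of the class: its electronic barrier plus 14.4 kcal/mol, margin 1.1 kcal/mol: enough in at least four of five counted reactions. Here: 27.6 kcal/mol by the sum, 28.8 kcal/mol by the calculation: 1.2 kcal/mol apart, outside the margin.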